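Take the reaction as drawn and read off what sits on each reacting atom: `O=[C:6]1[CH2:8]/[C:2](=C/c2ccncc2)[O:4]1>>O=[C:6]=[CH2:8].C(c1ccncc1)=[C:2]=[O:4]`. As drawn, from left to right, this step is a [2+2] cycloreversion of a 4-alkylidene beta-lactone to two ketenes.

What does the reactant look like? It holds a four-membered ring, and you walk round it as C6, C8, C2, O4 and back to C6. What sits on C6? A carbonyl oxygen stands outside the ring, and the single bond from C6 to O4 is the ester link of the lactone. C8 is a methylene carbon: it bears two hydrogens, and its only other neighbours are C6 and C2. And C2? It carries the alkylidene group, an outer double bond to a carbon with one hydrogen and a pyridine ring, joined through the ring carbon opposite the ring nitrogen. O4 bears no group of its own; it links C2 and C6.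

Which bonds change? Two single bonds of the ring break, C8-C2 and C6-O4, and they lie opposite each other in the ring. The other two ring bonds stay: C8-C6 rises to a double bond, and O4-C2 rises to a double bond.

What stands in place of the ring? There are two ketenes. In `[CH2:8]=[C:6]=O`, C6 bears its carbonyl oxygen and a double bond to C8, which holds its two hydrogens. In `[O:4]=[C:2]=Cc1ccncc1`, C2 bears O4 as a carbonyl oxygen and keeps its double bond to the outer carbon, which still carries its hydrogen and the pyridine ring.

Barriers from the reactant at its lowest located minimum, in electronic energy, in the gas phase, on geometries optimised at B3LYP-D3(BJ)/def2-SVP. This step's barrier is 44.5 kcal/mol at M06-2X/def2-TZVP and 44.9 kcal/mol at ωB97M-V/def2-TZVP: it moves by +0.4 kcal/mol. Over 55 steps of the class, computed alike, that change has a median of +0.5 kcal/mol; its middle eight tenths run from +0.1 kcal/mol to +1.0 kcal/mol: this step lies inside that span. The class's median move, +0.5 kcal/mol, is small: what counts on a next step of this class computed alike is the allowance: the barrier at M06-2X/def2-TZVP with the median added came within 0.5 kcal/mol of the barrier at ωB97M-V/def2-TZVP in eight of ten or more of these steps. For this step too the sum came within the allowance: 45.0 kcal/mol, 0.1 kcal/mol from its barrier at ωB97M-V/def2-TZVP; without the median added the miss is 0.4 kcal/mol; this step is one of the 55 steps counted.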